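`COc1cccc(CC[S@@H+:6][SiH2-:9])c1>>COc1cccc(CC[S:6][SiH3:9])c1`

`FC(F)(F)c1ccc(CC[S@@H+:6][SiH2-:9])cc1>>FC(F)(F)c1ccc(CC[S:6][SiH3:9])cc1`

As drawn, from left to right, either reaction is a shift of a hydrogen from sulfur to silicon in the Lewis adduct of a silylene with a single thiol molecule, the second half of the insertion into the S-H bond, computed in the gas phase.

The two structures differ in one group on the benzene ring: the 3-methoxyphenyl member carries a methoxy group meta to the side chain, and the 4-(trifluoromethyl)phenyl member carries a trifluoromethyl group para to it. The rest of the two drawings is identical. In each reactant the ring bears a chain of two methylene carbons, and this chain ends at S6. This sulfur has three bonds, to the chain, to H6 and to Si9, and it carries a positive formal charge. Si9 is bonded to S6 and to two hydrogens of its own, and it carries a negative formal charge. In both reactions the Si9-H6 bond forms and the S6-H6 bond breaks, and S6 stays bonded to Si9. The changed group stands on neither a reacting atom nor a neighbour of one: the ring and the two methylene carbons lie between it and S6. Each product is a neutral sulfide in which S6 has two bonds, to the chain and to Si9, and Si9 carries three hydrogens, the former H6 among them.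

For either member a barrier is the height above the reactant at its lowest located minimum; the barriers are given at B3LYP-D3(BJ)/def2-SVP, in the gas phase, all of them; one set of geometries, from B3LYP-D3(BJ)/def2-SVP, serves both kinds of energy, and the harmonic frequencies come from there too; two barriers that lie 1.0 kcal/mol or less apart count as too close to call; the free energies are for 298.15 K, each molecule taken as an ideal gas at 1 atm. In electronic energy the calculation gives 16.1 kcal/mol for the 3-methoxyphenyl member and 16.9 kcal/mol for the 4-(trifluoromethyl)phenyl member, a gap of 0.8 kcal/mol: too close to call. The 3-methoxyphenyl member comes to a barrier of 14.3 kcal/mol in free energy, the 4-(trifluoromethyl)phenyl member to one of 15.8 kcal/mol; between the two lies a gap of 1.5 kcal/mol, the 3-methoxyphenyl member being the lower. Between electronic energy and free energy the two barriers move by -1.8 kcal/mol (the 3-methoxyphenyl member) and -1.1 kcal/mol (the 4-(trifluoromethyl)phenyl member); the 4-(trifluoromethyl)phenyl member's barrier less the 3-methoxyphenyl member's makes a gap of +0.8 kcal/mol before the change and of +1.5 kcal/mol after, a move of 0.7 kcal/mol. Among 157 counted pairs that 136 reactions of the class form, 2.2 kcal/mol is the median size of a barrier's move and 0.3 kcal/mol that of a gap's; eight of ten gaps move by 0.8 kcal/mol or less; of the 58 pairs with a called gap in electronic energy the order is the same in free energy for 45, the other way round for none and too close to call for 13; this pair is one of those counted. When a further pair of the class is taken up, carry the gap over from electronic energy to free energy unchanged and allow 0.8 kcal/mol, which covers eight cases of ten; against a gap's 0.3 kcal/mol, a barrier's own median move is 2.2 kcal/mol: twice as much or more; these numbers are on the change of the kind of energy alone, not on how true the harmonic treatment is. With 0.7 kcal/mol, the move of this pair's gap lies within the allowance of 0.8 kcal/mol; the order of the two is too close to call in electronic energy and called in free energy, with the 3-methoxyphenyl member the lower.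

How often such an estimate holds was counted on some computed cases of the class; for further cases it may hold less often.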